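`CC(=O)OC[c:3]1[n:2][n:8](C)[c:1](=O)[o:6]1`

Bonds to watch: C3-O6 and N8-C1, in `CC(=O)OC[c:3]1[n:2][n:8](C)[c:1](=O)[o:6]1>>CC(=O)OC[C:3]#[N+:2][N-:8]C.O=[C:1]=[O:6]`. As drawn, from left to right, this step is a loss of carbon dioxide from a 1,3,4-oxadiazol-2(3H)-one to a nitrile imine.

Note to self: both of those bonds break, and nothing forms between atoms that begin unbonded. The reactant `CC(=O)OC[c:3]1[n:2][n:8](C)[c:1](=O)[o:6]1` is a five-membered ring, and the walk round it goes C3, N2, N8, C1, O6, with O6 closing back onto C3. That makes one carbon, two adjacent nitrogens, a second carbon and one oxygen. The reactant carries no formal charges. Now the substituents. C3 carries a methylene group, and that methylene is tied through an oxygen to an acetyl group; this ester arm is drawn unchanged on both sides. N8 carries a methyl group. N2 has no substituent, and its two neighbours are C3 and N8. C1 carries a carbonyl oxygen outside the ring, which gives C1 three neighbours, all of them heteroatoms. With localised bonds, C3 and N2 share a double bond.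

The two breaking bonds share no atom. They divide the ring into two pieces: C3, N2 and N8 stay in one chain, and C1 stays bonded to O6. The products are two separate molecules. In `O=[C:1]=[O:6]`, C1 holds O6 and the old carbonyl oxygen, and C1-O6 has risen to a double bond. The other product, `C[N-:8][N+:2]#[C:3]COC(C)=O`, is an open chain: C3-N2 is now a triple bond, N2 bears a formal positive charge, and N8 bears a formal negative charge beside its methyl group.

B3LYP-D3(BJ)/def2-SVP, gas phase, for energies, geometries and harmonic frequencies alike; in this class one molecule passes through the saddle point, and both barriers count from the reactant at its lowest located minimum. Added here is the change in zero-point energy, the energy that a molecule's vibrations keep even at absolute zero. A correction of -3.4 kcal/mol leads from 55.1 kcal/mol in electronic energy to 51.7 kcal/mol with zero-point energy. 83 reactions of the class are counted: their median correction is -3.3 kcal/mol, and four of five run from -3.6 kcal/mol to -3.0 kcal/mol. Among these reactions a correction of -3.3 kcal/mol brought the electronic barrier to the one with zero-point energy, within a margin of 0.3 kcal/mol, in at least four cases in five. 55.1 kcal/mol less 3.3 kcal/mol leaves 51.8 kcal/mol; computed: 51.7 kcal/mol; the gap, 0.1 kcal/mol, lies inside the margin.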